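Notes to self on this one. The forecaster could see the structures, the bonds that change, the level and the medium, and it could see no number of the calculation. The step as drawn: `C[Si](C)(C)[C@H:2]([CH:4]=[CH2:3])[O:8][C:7](C(F)(F)F)=[NH:5]>>C[Si](C)(C)/[CH:2]=[CH:4]\[CH2:3][NH:5][C:7](C(F)(F)F)=[O:8]`. As drawn, from left to right, this step is a [3,3]-sigmatropic rearrangement of an allylic imidate to an amide (the Overman type).

Reading the drawing. C2 carries the trimethylsilyl group, a hydrogen and O8, and it is joined to C4, the inner carbon of the vinyl group. C3 is the terminal alkene carbon. O8 is joined to C7, which carries the trifluoromethyl group and is drawn doubly bound to N5, and N5 has a hydrogen. Going from left to right, N5-C3 forms and O8-C2 breaks. In the drawing, C7-O8 rises to a double bond and N5-C7 drops to a single bond. On the carbon chain, C2-C4 rises to a double bond and C4-C3 drops to a single bond. Follow N5, C7, O8, C2, C4 and C3 around and the reacting atoms make a ring of six.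

Now the reasoning from those structures. The forecaster reasoned that the trimethylsilyl group on C2 would stabilize positive character at that carbon as O8-C2 lengthens. The forecaster reasoned that the trifluoromethyl group on C7 would make N5 a poorer donor and would make the carbon-oxygen bond more willing to break. The forecaster judged the step strongly downhill, and it reasoned that this pull should shift the transition state toward the reactant side. The forecaster argued that bond breaking should run ahead of bond making. The forecaster expected the forming N5-C3 distance to be the longer of the two partial bonds. The forecaster concluded that both partial bonds would be engaged at the saddle point, and that the transition state would count as central. The forecaster thought the silyl and trifluoromethyl groups together should bring the barrier somewhat below that of a plain allyl imidate.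

Now the calculation. It locates a saddle point with a single imaginary frequency of 395i cm-1, and the path has a single stage. At that saddle point the six atoms of the ring lie roughly as in the chair form of cyclohexane.

Lengths come next, one bond at a time. The forming bond ends with an N5-C3 distance of 1.46 Å at the product end of the path, and the saddle point shows an N5-C3 distance of 2.21 Å at the transition state. The forecast of 2.30 Å for N5-C3 turned out 0.09 Å too long, which counts as a hit. The breaking bond begins with an O8-C2 distance of 1.45 Å at the reactant end of the path, and the optimised saddle point has an O8-C2 distance of 2.00 Å at the transition state. The forecast of 2.00 Å for O8-C2 turned out exactly right, which counts as a hit.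

Then the motion across the saddle point. Of the stretching of the two forming and breaking bonds in the imaginary mode, N5-C3 makes up 54%, and of the stretching of the two forming and breaking bonds in the imaginary mode, O8-C2 makes up 46%.

Next, where the saddle point sits between the two ends of the path. For this, by bond order is meant the Wiberg bond order in the IAO basis, by charge the IAO charge, at B3LYP-D3(BJ)/def2-SVP. The structure has a bond order of 0.28 for N5-C3 at the transition state and a bond order of 0.36 for O8-C2. Around C7 it has a bond order of 1.38 for C7-O8 beside a bond order of 1.57 for N5-C7. Around C4 it has a bond order of 1.38 for C2-C4 beside a bond order of 1.54 for C4-C3. N5-C3 stands at 29% of its change in bond order, and O8-C2 stands at 59% of its change in bond order. At the transition state, O8-C2 is further along than N5-C3, and along the path O8-C2 changes before N5-C3. On average the two forming and breaking bonds stand at 44% of their change in bond order at the transition state, alongside a synchronicity of 0.66 at the transition state. The blind forecast that the transition state would be central holds: this is a central transition state.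

Charges, each atom at both points. For the oxygen of the breaking bond, the calculation sets -0.32 e on O8 at the reactant end of the path against -0.44 e on O8 at the transition state. The same comparison at the terminal alkene carbon sets -0.31 e on C3 at the reactant end of the path against -0.14 e on C3 at the transition state.

Now the energies: here the level is ωB97M-V/def2-TZVP//B3LYP-D3(BJ)/def2-SVP in the gas phase, energies are told in free energy (low modes after Grimme, 1 atm) and a barrier is measured from the minimum at the reactant end of the path, save where something else is named. The step as a whole comes out with a -15.9 kcal/mol reaction energy between the minima at the two ends of the path, in free energy (low modes after Grimme, 1 atm) at ωB97M-V/def2-TZVP//B3LYP-D3(BJ)/def2-SVP in the gas phase. Continuum solvent models are worth a note for the climb. Going from the gas phase to the SMD (solvation model based on density) continuum model of toluene at B3LYP-D3(BJ)/def2-SVP, in electronic energy, lowers the barrier, counted from the reactant at its lowest located minimum, by 1.4 kcal/mol. Going from the gas phase to the SMD (solvation model based on density) continuum model of acetonitrile at B3LYP-D3(BJ)/def2-SVP, in electronic energy, lowers the barrier, counted from the reactant at its lowest located minimum, by 2.3 kcal/mol. Last comes the height of the climb itself. On the geometries optimised at B3LYP-D3(BJ)/def2-SVP, the saddle point's and those of the minima on both sides, the barrier in free energy (low modes after Grimme, 1 atm) above the minimum at the reactant end of the path in the gas phase comes to 32.8 kcal/mol at B3LYP-D3(BJ)/def2-SVP, 39.5 kcal/mol at M06-2X/6-31G(d), 39.5 kcal/mol at ωB97X-D/def2-SVP, 38.6 kcal/mol at ωB97X-D/def2-TZVP and 38.1 kcal/mol at ωB97M-V/def2-TZVP. The blind forecast of 27.0 kcal/mol for the barrier in free energy (low modes after Grimme, 1 atm) above the minimum at the reactant end of the path at ωB97M-V/def2-TZVP//B3LYP-D3(BJ)/def2-SVP in the gas phase turned out 11.1 kcal/mol too low.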